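Could you take me through this step, `CC(=O)/[CH:1]=[N+:5](/C)[O-:4].COC(=O)[CH:3]=[CH2:6]>>COC(=O)[C@H:3]1[O:4][N:5](C)[C@@H:1](C(C)=O)[CH2:6]1`, and tell me how high its barrier is?

Start with the bonds. Two new bonds have to be made, C1-C6 and O4-C3, and none has to break outright. C1-N5 drops to a single bond, and C6-C3 drops to a single bond, so the atoms of each pair stay joined.

Now look at where those atoms sit in each partner. In `CC(=O)/[CH:1]=[N+:5](/C)[O-:4]` the atoms run C1, N5, O4. C1 carries one hydrogen and an acetyl group and is double-bonded to N5. N5 carries a methyl group and a formal positive charge, and O4 carries a formal negative charge. In `COC(=O)[CH:3]=[CH2:6]` the double bond C6-C3 joins a methylene end, C6, to C3, which carries one hydrogen and the methyl ester group.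

So the two ends of the three-atom unit are C1 and O4, and the two atoms of the alkene are C6 and C3. The labels tell us who meets whom: C1 meets the methylene end C6, and O4 meets C3, the carbon with the ester group. Now trace the product as drawn, `COC(=O)[C@H:3]1[O:4][N:5](C)[C@@H:1](C(C)=O)[CH2:6]1`. Walk from C3 to O4, on to N5, on to C1, on to C6 and back to C3, and you have closed a ring of five atoms. The acetyl group stays on C1, the methyl group on N5 and the ester group on C3. N5 and O4 carry no formal charge in the product, and C1 and C3 are both stereocentres there.

The saddle point of this step is exo, and at it the reacting atoms form a ring of five atoms. How high is the climb to it?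

Each number in a solvent rests on single points at the gas-phase geometries, in electronic energy at B3LYP-D3(BJ)/def2-SVP, and is set against the gas phase; the barrier is counted from the complex of the two partners; up to 0.5 kcal/mol counts as about the same. The calculation arrives at a barrier of 15.3 kcal/mol in the gas phase. With the conductor-like model, acetonitrile lowers the barrier by 0.3 kcal/mol; toluene lowers it by 0.2 kcal/mol: both count as about the same as in the gas phase. With SMD, acetonitrile lowers the barrier by 0.8 kcal/mol; toluene lowers it by 0.5 kcal/mol: the second counts as about the same as in the gas phase. For each solvent the two continuum models, the conductor-like one and SMD, give barriers within 0.5 kcal/mol of each other. Charges are IAO charges. The labelled atoms are C1, N5 and O4 of the first partner and C3 and C6 of the second: C1-C6 and O4-C3 form, C1-N5 drops to a single bond, C6-C3 drops to a single bond, and N5-O4 is drawn single on both sides. At the transition state the labelled atoms bear 0.23 e less charge, signs aside, than at the reactant end of the path. Take 100 steps computed alike whose labelled atoms bear over 0.10 e less charge, signs aside, at the transition state: acetonitrile in the conductor-like model lowers the barrier in 31 of them, leaves it about the same in 36 and raises it in 33; this step is among the 36 with about the same barrier; in SMD acetonitrile lowers this step's barrier.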